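The reaction as drawn, `C[Si](C)(C)[CH:7]=[N+:1]=[N-:9].CC(=O)[C:8]#[CH:4]>>CC(=O)[C:8]1=[CH:4][N:9]=[N:1][C@@H:7]1[Si](C)(C)C`, places a trimethylsilyl group on the carbon end of a diazo unit and an acetyl group on the inner carbon of a terminal triple bond. As drawn, from left to right, this step is a 1,3-dipolar cycloaddition of a diazo compound to an alkyne. The diazo compound is `C[Si](C)(C)[CH:7]=[N+:1]=[N-:9]`. Its carbon C7 carries one hydrogen and the trimethylsilyl group, with silicon bonded directly to C7. The atoms C7, N1 and N9 form a chain: C7 is double-bonded to N1, N1 is double-bonded to N9, and formal charges are drawn as plus on N1 and minus on N9. The alkyne is `CC(=O)[C:8]#[CH:4]`. Its triple bond joins C8 and C4. C8 carries the acetyl group through the carbonyl carbon, and C4 is the terminal carbon with one hydrogen. Each end of the chain meets one end of the triple bond. C7-C8 forms between the two carbons that carry the substituents. N9-C4 forms between the terminal nitrogen and the terminal alkyne carbon. C7-N1 drops to a single bond. C8-C4 drops from a triple bond to a double bond. The carbonyl group and the silicon-carbon bonds are drawn unchanged. The product, `CC(=O)[C:8]1=[CH:4][N:9]=[N:1][C@@H:7]1[Si](C)(C)C`, contains a new five-membered ring made of C7, N1, N9, C4 and C8, and it carries no formal charges. In this ring, C7 is a saturated stereocentre bearing hydrogen and the trimethylsilyl group, and N9 is now bonded to C4, which keeps its hydrogen. C8 keeps the acetyl group and now has a single bond to C7.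
Both barriers count from the separated molecules, at B3LYP-D3(BJ)/def2-SVP, with geometries and harmonic frequencies of that level, as ideal gases at 298.15 K and 1 atm each; in this class two molecules meet at the saddle point. From electronic to Gibbs free energy a barrier adds three changes: zero-point energy, thermal enthalpy, and entropy times minus the temperature. 5.8 kcal/mol in electronic energy, 20.5 kcal/mol in free energy: a correction of +14.7 kcal/mol. Two molecules become one unit at the saddle point, so free motion turns into vibration: the entropy term alone comes to +14.0 kcal/mol. 227 reactions of the class are counted: their median correction is +12.8 kcal/mol, and four of five run from +11.6 kcal/mol to +14.4 kcal/mol; here it lies over that range. What to try on a further reaction of the class: add 12.8 kcal/mol, allow a margin of 1.6 kcal/mol; at least four cases in five stayed inside that. 5.8 kcal/mol plus 12.8 kcal/mol makes 18.6 kcal/mol; computed: 20.5 kcal/mol; the gap, 1.9 kcal/mol, lies outside the margin.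

How often such an estimate holds was counted on some computed cases of the class; for further cases it may hold less often.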